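`c1csc([C:6]#[N+:4][O-:5])c1.C/[CH:7]=[CH:1]\[N+](=O)[O-]`

The ring of five reacting atoms at the transition state runs C6, N4, O5, C1, C7 and back to C6, in the step `c1csc([C:6]#[N+:4][O-:5])c1.C/[CH:7]=[CH:1]\[N+](=O)[O-]>>C[C@@H:7]1[C:6](c2cccs2)=[N:4][O:5][C@@H:1]1[N+](=O)[O-]`. The step drawn here, read from left to right, is a 1,3-dipolar cycloaddition of a nitrile oxide to an alkene. In `[O-:5][N+:4]#[C:6]c1cccs1`, C6 bears the thiophene ring and is bonded to N4, which carries O5. In `C/[CH:7]=[CH:1]\[N+](=O)[O-]`, C7 bears the methyl group and C1 the nitro group. Two bonds form, C6-C7 and O5-C1, and they close the ring of the product `C[C@@H:7]1[C:6](c2cccs2)=[N:4][O:5][C@@H:1]1[N+](=O)[O-]`. C7-C1 drops to a single bond, and C6-N4 ends as the double bond of that ring.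

How high does the saddle point of this step stand above the two separated molecules? Is that height a single number, or does it depend on the kind of energy quoted? And what does the choice of standard state do to a free energy?

To fix the starting point of the comparison, unless something else is named, an energy here is an electronic energy at ωB97M-V/def2-TZVP on geometries from B3LYP-D3(BJ)/def2-SVP in the gas phase and a barrier is counted from the separated molecules. The bare electronic energy gives a 13.3 kcal/mol barrier in electronic energy above the separated molecules at ωB97M-V/def2-TZVP//B3LYP-D3(BJ)/def2-SVP in the gas phase. With zero-point energy included, the step shows a 14.3 kcal/mol barrier in electronic energy with zero-point energy above the separated molecules at ωB97M-V/def2-TZVP//B3LYP-D3(BJ)/def2-SVP in the gas phase. Going from electronic energy to electronic energy with zero-point energy at B3LYP-D3(BJ)/def2-SVP in the gas phase moves the barrier, counted from the separated molecules, by 1.0 kcal/mol: the two values count as about the same. Enthalpy is the next kind of energy, and the step then has a 13.8 kcal/mol barrier in enthalpy above the separated molecules at ωB97M-V/def2-TZVP//B3LYP-D3(BJ)/def2-SVP in the gas phase. Going from electronic energy to enthalpy at B3LYP-D3(BJ)/def2-SVP in the gas phase moves the barrier, counted from the separated molecules, by 0.5 kcal/mol: the two values count as about the same.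

The free energy with harmonic modes comes next, and the calculation arrives at a 27.4 kcal/mol barrier in free energy (harmonic, 1 atm) above the separated molecules at ωB97M-V/def2-TZVP//B3LYP-D3(BJ)/def2-SVP in the gas phase. The low modes treated by the Grimme scheme give a 28.1 kcal/mol barrier in free energy (low modes after Grimme, 1 atm) above the separated molecules at ωB97M-V/def2-TZVP//B3LYP-D3(BJ)/def2-SVP in the gas phase.

The standard state of a free energy for dissolved species is a fixed concentration, in place of a fixed pressure, at which each molecule is taken to be present. On that standard state, the harmonic treatment gives a 25.5 kcal/mol barrier in free energy (harmonic, 1 M) above the separated molecules at ωB97M-V/def2-TZVP//B3LYP-D3(BJ)/def2-SVP in the gas phase. The Grimme treatment on the same standard state gives a 26.2 kcal/mol barrier in free energy (low modes after Grimme, 1 M) above the separated molecules at ωB97M-V/def2-TZVP//B3LYP-D3(BJ)/def2-SVP in the gas phase. Going from electronic energy to free energy (low modes after Grimme, 1 M) at B3LYP-D3(BJ)/def2-SVP in the gas phase raises the barrier, counted from the separated molecules, by 12.9 kcal/mol.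

The path ends with a reaction energy of -45.8 kcal/mol in electronic energy between the minima at the two ends of the path at ωB97M-V/def2-TZVP//B3LYP-D3(BJ)/def2-SVP in the gas phase. The same minima have a reaction energy of -35.0 kcal/mol in electronic energy between the minima at the two ends of the path at B3LYP-D3(BJ)/def2-SVP in the gas phase.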